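Both reactions share one diene, `C[C:7](=[CH2:6])[C:5](F)=[CH2:1]`, and one reacting unit on the other partner, an aldehyde carbonyl. The fluoro member, as drawn, is `C[C:7](=[CH2:6])[C:5](F)=[CH2:1].FC[CH:9]=[O:8]>>C[C:7]1=[C:5](F)[CH2:1][C@H:9](CF)[O:8][CH2:6]1`. In each reaction C1-C9 forms and C6-O8 forms, and a ring of six atoms closes. C5-C7 rises to a double bond, while C1-C5, C7-C6 and C9-O8 each drop to a single bond.

What is changed? One group on the aldehyde, and nothing else. The carbon bonded to C9 carries a fluorine in the fluoro member, and in the dimethylcarbamoyl member it carries the dimethylcarbamoyl group, as in `CN(C)C(=O)C[CH:9]=[O:8]`. C9 gains a bond in the reaction. The carbon that bears the group stands next to C9 and keeps its bonds as drawn, and the group itself sits on that neighbouring carbon. This leaves several questions open. What happens to the barrier? How do the bonds at C9 and O8 stand at each transition state? Where does each reaction end?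

The barrier comes first. Here the level is ωB97M-V/def2-TZVP//B3LYP-D3(BJ)/def2-SVP in the gas phase, energies are told in electronic energy and a barrier is measured from the separated molecules, save where something else is named. Each member's transition state is the endo one; the exo paths are not compared here. In the calculation, from the fluoro member to the dimethylcarbamoyl member the barrier in electronic energy above the separated molecules at ωB97M-V/def2-TZVP//B3LYP-D3(BJ)/def2-SVP in the gas phase goes up by 2.2 kcal/mol, from 21.6 kcal/mol to 23.8 kcal/mol.

Now the two new bonds, beginning with C1-C9, the one that reaches C9 beside the changed carbon, and then C6-O8, the one that reaches the oxygen of the same carbonyl. By bond order is meant the Wiberg bond order in the IAO basis, at B3LYP-D3(BJ)/def2-SVP. Set side by side, the two members are about the same in the C1-C9 distance, the C6-O8 distance, the mean share of their change in bond order that the two forming bonds have made and the synchronicity, all at the transition state.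

Within each member, which of the two new bonds has come further? At the transition state of the fluoro member, C6-O8 is less advanced than C1-C9, and at the transition state of the dimethylcarbamoyl member, C1-C9 is further along than C6-O8.

Where on the path does the saddle point stand? For this step, the transition state is central in both members.

Where does each reaction end? The products are `C[C:7]1=[C:5](F)[CH2:1][C@H:9](CF)[O:8][CH2:6]1` and `C[C:7]1=[C:5](F)[CH2:1][C@H:9](CC(=O)N(C)C)[O:8][CH2:6]1`, each a ring of six atoms with the double bond between C5 and C7 and the side chain on C9. For these two products, the reaction energy in electronic energy between the separate, relaxed molecules of the two sides at ωB97M-V/def2-TZVP//B3LYP-D3(BJ)/def2-SVP in the gas phase for the fluoro member, -30.3 kcal/mol, and that for the dimethylcarbamoyl member, -29.5 kcal/mol, are about the same.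

A second pair of barriers closes the comparison: the barrier in electronic energy above the separated molecules at B3LYP-D3(BJ)/def2-SVP in the gas phase for the fluoro member, 15.2 kcal/mol, is lower than that for the dimethylcarbamoyl member, 17.9 kcal/mol.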